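`CC[C:2]#[N+:4][CH2-:9].C[C:1]1=[CH:3]C1`

Two molecules, one new ring. To the forecaster, the first thought was that both new bonds should form in a single transition state. I retell the reasoning before I touch any number.

The forecaster reasoned that the dipole would be highly nucleophilic, and it reasoned that the three-membered ring would give up its double bond readily. It expected two new sigma bonds to release a great deal of energy. The forecaster concluded that the barrier on the potential energy surface should be small. Whatever free-energy barrier remained would then come from two molecules becoming one.

On the lengths, the forecaster argued that the ring carbon without the methyl group should be easier to reach. The approach of C9 toward the methyl-bearing C1 was expected to lag. The forecaster thought the alkene would pair with the empty orbital of the dipole, and it thought that this orbital would be largest at C2. The forecaster pictured C2-C3 as the tighter contact, and it pictured C9-C1 as the longer one.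

On the look of the saddle point, the forecaster reasoned that a strongly exergonic reaction with a low barrier should have a transition state close to the reactants.

Now I read the structures myself. I fix the names: partner A is `[CH2-:9][N+:4]#[C:2]CC`, which bears C2, N4 and C9, and partner B is `C[C:1]1=[CH:3]C1`, which bears C1 and C3. The whole step is `CC[C:2]#[N+:4][CH2-:9].C[C:1]1=[CH:3]C1>>CC[C:2]1=[N:4][CH2:9][C@@:1]2(C)C[C@@H:3]12`. C2-C3 forms. C9-C1 forms. The product `CC[C:2]1=[N:4][CH2:9][C@@:1]2(C)C[C@@H:3]12` has a five-membered ring with a carbon-nitrogen double bond, fused to a three-membered ring. The methyl group sits on C1. The ethyl group sits on C2.

I go to the geometry. How long is the contact at the open ring carbon? The optimised saddle point has a C2-C3 distance of 2.51 Å at the transition state. Here the forecast of 2.25 Å for C2-C3 was 0.26 Å too short.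

Next, the contact at the methyl-bearing carbon. I find a C9-C1 distance of 2.59 Å. For this bond, the forecast of 2.55 Å for C9-C1 was 0.04 Å too short, which counts as a hit.

How do the two compare? C2-C3 at the transition state, 2.51 Å, is shorter than C9-C1, 2.59 Å.

Then I ask how far the bonding has come. A convention is needed: by bond order is meant the Wiberg bond order in the IAO basis, by charge the IAO charge, at B3LYP-D3(BJ)/def2-SVP. With that fixed, the bond order of C2-C3 at the transition state, 0.18, and that of C9-C1, 0.17, are about the same. The ring double bond appears as C3-C1 with a bond order of 1.69 at the transition state. I also note that on average the two forming bonds stand at 17% of their change in bond order. As to where the saddle point lies, the blind forecast that the transition state would be early holds: the transition state is early.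

Which way does charge move? Partner A has given up 0.11 e of charge at the transition state. On the orbitals, the gap from the HOMO of partner A to the LUMO of partner B at B3LYP-D3(BJ)/def2-SVP, 5.7 eV, is smaller than the gap from the HOMO of partner B to the LUMO of partner A at B3LYP-D3(BJ)/def2-SVP, 6.5 eV. At this level, both the charge and the gaps go against the forecaster's guess that the alkene would pair with the empty orbital of the dipole.

Energies come now. The convention: unless something else is named, an energy here is a free energy (harmonic, 1 M) at ωB97X-D/def2-TZVP on geometries from B3LYP-D3(BJ)/def2-SVP in the gas phase, and a barrier is counted from the separated molecules. I split the electronic climb into its parts: the 6.6 kcal/mol of electronic energy to distort partner A, the 4.4 kcal/mol of electronic energy to distort partner B and the electronic interaction energy of -9.6 kcal/mol between them add up to the barrier of 1.4 kcal/mol in electronic energy above the separated molecules at B3LYP-D3(BJ)/def2-SVP in the gas phase. The overall change is a -82.1 kcal/mol reaction energy in free energy (harmonic, 1 M) between the separate, relaxed molecules of the two sides at ωB97X-D/def2-TZVP//B3LYP-D3(BJ)/def2-SVP in the gas phase.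

What is the height in free energy? The computed answer is a barrier of 16.0 kcal/mol in free energy (harmonic, 1 M) above the separated molecules at ωB97X-D/def2-TZVP//B3LYP-D3(BJ)/def2-SVP in the gas phase. On that height, the blind forecast of 14.0 kcal/mol for the barrier in free energy (harmonic, 1 M) above the separated molecules at ωB97X-D/def2-TZVP//B3LYP-D3(BJ)/def2-SVP in the gas phase was 2.0 kcal/mol too low, which counts as a hit.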